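`FC(F)(F)/[CH:8]=[CH:9]/[CH:3]=[CH2:2].CCC(=O)/[CH:7]=[CH:5]/C`

Two bonds have to be made, C2-C7 and C8-C5, in `FC(F)(F)/[CH:8]=[CH:9]/[CH:3]=[CH2:2].CCC(=O)/[CH:7]=[CH:5]/C>>CCC(=O)[C@@H:7]1[CH2:2][CH:3]=[CH:9][C@H:8](C(F)(F)F)[C@H:5]1C`. No bond is broken outright in the drawing. C3-C9 rises to a double bond, while C2-C3, C9-C8 and C7-C5 each drop to a single bond. I trace the new ring in the product: C2, C3, C9, C8, C5, C7, so six carbons close up. C8 keeps its trifluoromethyl group, C7 its propanoyl group and C5 its methyl group. That settles the connectivity, and I move on.

As drawn, from left to right, this step is a Diels-Alder reaction.

Now I need the saddle point. It was optimised, with the minima on both sides, at B3LYP-D3(BJ)/def2-SVP. At that saddle point the reacting atoms form a ring of six atoms. Its shape is endo, with propanoyl as the reference group, and the propanoyl carbonyl is s-cis to the reacting C7-C5 double bond. I have three open questions. How high is the barrier at this starting level? How large is the reaction energy? How far do both numbers differ when I keep these structures and change the level?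

Unless something else is named, an energy here is an electronic energy at B3LYP-D3(BJ)/def2-SVP in the gas phase and a barrier is counted from the separated molecules.

I start at the level of the optimisation. In the calculation, this step has a barrier of 12.0 kcal/mol at B3LYP-D3(BJ)/def2-SVP in the gas phase, in electronic energy, above the separated molecules. The computed step ends with a -42.5 kcal/mol reaction energy at B3LYP-D3(BJ)/def2-SVP in the gas phase, in electronic energy, between the separate, relaxed molecules of the two sides. These two values are my reference. Every other level is a single point on the optimised structures.

I take the basis set next and leave the functional alone. What is the barrier now? This single point yields a barrier of 17.6 kcal/mol at B3LYP-D3(BJ)/def2-TZVP//B3LYP-D3(BJ)/def2-SVP in the gas phase, in electronic energy, above the separated molecules. And the reaction? For the two sides the calculation has a -33.7 kcal/mol reaction energy at B3LYP-D3(BJ)/def2-TZVP//B3LYP-D3(BJ)/def2-SVP in the gas phase, in electronic energy, between the separate, relaxed molecules of the two sides. I note the shift: set against B3LYP-D3(BJ)/def2-SVP, B3LYP-D3(BJ)/def2-TZVP//B3LYP-D3(BJ)/def2-SVP raises the barrier, counted from the separated molecules, by 5.6 kcal/mol; both barriers are in electronic energy in the gas phase.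

Now I keep that basis set and swap the functional. How high is the barrier here? This single point comes to a barrier of 15.1 kcal/mol at PBE0-D3(BJ)/def2-TZVP//B3LYP-D3(BJ)/def2-SVP in the gas phase, in electronic energy, above the separated molecules. The reaction stands at a -45.3 kcal/mol reaction energy at PBE0-D3(BJ)/def2-TZVP//B3LYP-D3(BJ)/def2-SVP in the gas phase, in electronic energy, between the separate, relaxed molecules of the two sides. Again I write down the shift: set against B3LYP-D3(BJ)/def2-SVP, PBE0-D3(BJ)/def2-TZVP//B3LYP-D3(BJ)/def2-SVP raises the barrier, counted from the separated molecules, by 3.1 kcal/mol; both barriers are in electronic energy in the gas phase.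

One level remains, and I take it the same way. Its single point comes out at a barrier of 25.0 kcal/mol at B3LYP/6-31G(d)//B3LYP-D3(BJ)/def2-SVP in the gas phase, in electronic energy, above the separated molecules. For the reaction it has a -31.1 kcal/mol reaction energy at B3LYP/6-31G(d)//B3LYP-D3(BJ)/def2-SVP in the gas phase, in electronic energy, between the separate, relaxed molecules of the two sides. The last shift completes my list: set against B3LYP-D3(BJ)/def2-SVP, B3LYP/6-31G(d)//B3LYP-D3(BJ)/def2-SVP raises the barrier, counted from the separated molecules, by 13.0 kcal/mol; both barriers are in electronic energy in the gas phase.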